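The forecaster could see the two drawn structures, the list of bonds that change, and the level and medium of the calculation; it could see no energy, no length and no bond order. The reactant `N[C:6](=[O:5])[C:8](O)=[C:1](O)O` is an open chain. The amide carbon C6 carries an amino group and the carbonyl oxygen O5, and it is joined to C8. C8 bears one hydroxyl group and is doubly bonded to C1, which bears two hydroxyl groups. In the product `N[C:6]1=[C:8](O)[C:1](O)(O)[O:5]1` the atoms O5, C6, C8 and C1 make up a four-membered ring. The new bond C1-O5 forms. C1-C8 drops to a single bond. C8-C6 rises to a double bond. C6-O5 drops to a single bond. C1 ends up saturated, with two hydroxyl groups and the ring oxygen attached to it.

From these structures the forecaster reasoned that closing so small a ring with a double bond inside it should be costly. It reasoned further that the open chain is a conjugated system fed by the amino group and by the hydroxyl groups on C1, and that this conjugation would largely be given up in the ring. The forecaster thought that the hydroxyl groups on C1 and the amino group on C6 would soften this penalty but would leave it in place. The forecaster concluded that the step should cost energy overall and should have a high barrier. An energy-consuming closure, the forecaster argued, should have a late transition state with the ring close to complete. The forecaster pictured the distance between C1 and O5 at that point as still longer than the final bond.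

The geometry comes before the energies. At the saddle point the reacting atoms form a ring of four atoms, and the path runs in one stage. The optimised structures show C1-O5 measuring 1.99 Å at the transition state, against C1-O5 measuring 1.54 Å at the product end of the path. On this distance, the blind forecast of 1.92 Å for C1-O5 at the transition state came out 0.07 Å too short, which counts as a hit.

The next question is how far the electronic reorganisation has come at this geometry. Throughout, by bond order is meant the Wiberg bond order in the IAO basis, by charge the IAO charge. The new contact has a C1-O5 bond order of 0.37 at the transition state, and within the carbon chain the analysis finds a C1-C8 bond order of 1.00 and a C8-C6 bond order of 1.37. The former carbonyl link keeps a C6-O5 bond order of 1.25. The two atoms that join can also be followed by their charges. C1 carries a charge of 0.42 e on C1 at the reactant end of the path and a charge of 0.55 e on C1 at the transition state. For O5 the corresponding values are a charge of -0.52 e on O5 at the reactant end of the path and a charge of -0.55 e on O5 at the transition state. Counted along the path, C1-O5 has made 47% of its change in bond order. As to where the saddle point lies between the two minima, the blind forecast that the transition state would be late does not hold: this is a central transition state.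

What remains is the height of the climb and the energy of the closed ring. For all that follows, energies are given in electronic energy at B3LYP-D3(BJ)/def2-SVP in the gas phase, unless something else is named, and a barrier is counted from the minimum at the reactant end of the path. The ring closure comes with a 54.8 kcal/mol reaction energy in electronic energy between the minima at the two ends of the path at B3LYP-D3(BJ)/def2-SVP in the gas phase. Single points on the same geometries yield a barrier of 54.7 kcal/mol in electronic energy above the minimum at the reactant end of the path at ωB97M-V/def2-TZVP//B3LYP-D3(BJ)/def2-SVP in the gas phase. A second functional returns a barrier of 57.7 kcal/mol in electronic energy above the minimum at the reactant end of the path at M06-2X/def2-TZVP//B3LYP-D3(BJ)/def2-SVP in the gas phase. At the level of the geometry itself the calculation finds a barrier of 59.3 kcal/mol in electronic energy above the minimum at the reactant end of the path at B3LYP-D3(BJ)/def2-SVP in the gas phase. The blind forecast of 32.0 kcal/mol for the barrier in electronic energy above the minimum at the reactant end of the path at B3LYP-D3(BJ)/def2-SVP in the gas phase came out 27.3 kcal/mol too low. On the same geometries the more reliable ωB97M-V/def2-TZVP gives this step a reaction energy of +47.2 kcal/mol.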